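`O=[C:9]1[O:1][C@H:6]2[CH:11]=[CH:8][C@:2]1(C(F)(F)F)[CH:10]=[C:4]2CO`

Which bonds change in this step, and how high is its barrier?

Start with what sits on the reacting atoms as drawn. C2 bears the trifluoromethyl group and C6 bears one hydrogen. C9 is a carbonyl carbon, joined to C2 and to the ring oxygen O1. C4, next to C6, carries a hydroxymethyl group. The step as drawn is `O=[C:9]1[O:1][C@H:6]2[CH:11]=[CH:8][C@:2]1(C(F)(F)F)[CH:10]=[C:4]2CO>>O=[C:9]=[O:1].OC[c:4]1[cH:6][cH:11][cH:8][c:2](C(F)(F)F)[cH:10]1`.

The step drawn here, read from left to right, is a retro-Diels-Alder loss of carbon dioxide from the bicyclic adduct of a 2-pyrone and an alkyne.

The reactant is a bicycle with C2 and C6 as its bridgeheads, joined by three bridges of two atoms each: C9 and O1, C8 and C11, C10 and C4. The other two bridges each hold a carbon-carbon double bond, C8-C11 and C10-C4. Two bonds break: C2-C9 and C6-O1. The bridge of C9 and O1 leaves with its carbonyl oxygen as carbon dioxide, the first product, in which O1-C9 rises to a double bond. The six carbons C2, C8, C11, C6, C4 and C10 remain as the benzene ring of the second product. C2-C8, C2-C10, C11-C6 and C6-C4, drawn single in the reactant, become bonds of that ring. C8-C11 and C10-C4, drawn double, become ring bonds of the same kind. In that benzene ring the trifluoromethyl group on C2 and the hydroxymethyl group on C4 have C10 between them.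

The structures are the gas-phase ones throughout, and a solvent model is laid on them in single-point calculations; one level serves throughout, B3LYP-D3(BJ)/def2-SVP, and the energies are electronic; barriers are heights above the reactant at its lowest located minimum. For this step a barrier of 14.7 kcal/mol in the gas phase stands beside one of 14.2 kcal/mol in a conductor-like polarizable continuum model of acetonitrile; the shift with the change of medium is -0.5 kcal/mol. Among the steps counted for the class, 367 in all, this change of medium moves the barrier by -1.0 kcal/mol in the median; -1.8 kcal/mol to -0.2 kcal/mol covers eight of ten steps; this step belongs to those counted and lies within that span. With a further step of the class in view, take 1.0 kcal/mol off its barrier in the gas phase to estimate the one in the conductor-like model of acetonitrile; the margin on that is 0.8 kcal/mol, the span's greatest distance from the median; the margin takes up the spread of the shift: how near a continuum model comes to a real solvent is another matter; more than half of the median shift is margin here (0.8 kcal/mol of 1.0 kcal/mol): the direction carries to a further step, the size much less so. Worked through for this step, 14.7 kcal/mol less 1.0 kcal/mol equals 13.7 kcal/mol, while the conductor-like model of acetonitrile gives 14.2 kcal/mol, so that 0.5 kcal/mol lies between the two, inside the margin; the barrier in the gas phase, left as it is, lies just as far from the value computed in the conductor-like model of acetonitrile, 0.5 kcal/mol.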